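The groups on the reacting atoms can be read off the reaction as drawn, `C[C:3]#[N+:5][CH2-:6].C[C:4]#[C:9]c1cccc(C(F)(F)F)c1>>C[C:3]1=[N:5][CH2:6][C:9](c2cccc(C(F)(F)F)c2)=[C:4]1C`. On the left, `C[C:3]#[N+:5][CH2-:6]` is a chain of three labelled atoms, C3, N5 and C6. C3 carries a methyl group and is drawn triple-bonded to N5, which bears the formal positive charge and carries no group of its own. C6 is a methylene end with two hydrogens and the formal negative charge. The other molecule, `C[C:4]#[C:9]c1cccc(C(F)(F)F)c1`, holds a carbon-carbon triple bond between C4 and C9. C4 carries a methyl group. C9 carries a phenyl ring, and that ring bears a trifluoromethyl group meta to the point of attachment. The step drawn here, read from left to right, is a 1,3-dipolar cycloaddition of a nitrile ylide to an alkyne.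

Two bonds form in this step, C3-C4 and C6-C9. Each new bond joins one end of the three-atom chain to one end of the triple bond: C3 goes to C4, and C6 goes to C9. The two carbons that bear methyl groups thus become neighbours, and C9, with its aryl group, becomes the neighbour of the methylene carbon C6. The drawing shows no bond breaking. C4-C9 drops to a double bond. Between C6 and N5 the drawing shows a single bond on both sides. The product `C[C:3]1=[N:5][CH2:6][C:9](c2cccc(C(F)(F)F)c2)=[C:4]1C` holds a five-membered ring with one nitrogen. Going round it, the atoms are C3, N5, C6, C9 and C4. Both formal charges are gone in this structure: N5 is neutral and double-bonded to C3, and C6 is a neutral methylene group bonded to N5 and C9. C3 now has three neighbours, its methyl carbon, N5 and C4. C4 has its methyl carbon, C3 and C9. C9 has the aryl carbon, C4 and C6. Both methyl groups and the substituted phenyl ring stay on the carbons that carried them, unchanged as drawn.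

Counted from the complex of the two partners, the energies are electronic, at B3LYP-D3(BJ)/def2-SVP in the gas phase; how far a bond has come is measured by the share made of its change in Wiberg bond order from end to end of the path. This step's barrier is 11.2 kcal/mol and its reaction energy -85.2 kcal/mol. At the saddle point C3-C4 measures 2.34 Å (bond order 0.24) and C6-C9 measures 2.61 Å (bond order 0.16). 19%: so far, on the mean, the two forming bonds have come at the saddle point; over 69 steps of the class, computed alike, the median is 17%, and the middle eight tenths run from 15% to 20%: this step lies at the upper edge of that span, within a point of its end. Halved at the median of their reaction energies, -89.7 kcal/mol, these steps show a median of 16% at the saddle points of the more downhill half and of 19% in the other half: in this class the bonds have come less far at the saddle points of the more downhill steps; this step is of the less downhill half. Three classes computed alike, in the order of their median reaction energies, each with that median and with the median of how far the bonds have come at its saddle points: this step's class, 69 steps: -89.7 kcal/mol, 17%; a transfer of two hydrogens from an amine borane to an imine, 54 steps: -19.8 kcal/mol, 38%; a loss of dihydrogen from a five-membered ring (a 1,4-elimination across the ring), 160 steps: +9.0 kcal/mol, 46%. Within 3 points of the median of this step's class: there lie eight of ten or more of its steps, and so much a next step of the class has to allow for; less far the more downhill that next step is.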